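Begin with the frontier orbital energies of the two molecules in `N#Cc1cccc([N:2]=[N+:6]=[N-:9])c1.C/[CH:3]=[CH:5]\C=O>>C[C@@H:3]1[N:2](c2cccc(C#N)c2)[N:6]=[N:9][C@@H:5]1C=O`. Partner A is `N#Cc1cccc([N:2]=[N+:6]=[N-:9])c1`, which bears N2, N6 and N9, and partner B is `C/[CH:3]=[CH:5]\C=O`, which bears C3 and C5. A word on convention: here the level is ωB97M-V/def2-TZVP//B3LYP-D3(BJ)/def2-SVP in the gas phase, energies are told in free energy (harmonic, 1 M) and a barrier is measured from the complex of the two partners, save where something else is named. Now, what do the orbitals look like? Partner A has the HOMO of partner A at -7.0 eV at B3LYP-D3(BJ)/def2-SVP and the LUMO of partner A at -2.0 eV at B3LYP-D3(BJ)/def2-SVP. Partner B has the HOMO of partner B at -6.9 eV at B3LYP-D3(BJ)/def2-SVP and the LUMO of partner B at -1.9 eV at B3LYP-D3(BJ)/def2-SVP. Cross them and you get a gap of 5.1 eV from the HOMO of partner A to the LUMO of partner B at B3LYP-D3(BJ)/def2-SVP, and in the other direction a gap of 4.9 eV from the HOMO of partner B to the LUMO of partner A at B3LYP-D3(BJ)/def2-SVP.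

Now look at the drawing. As drawn, from left to right, this step is a 1,3-dipolar cycloaddition of an azide to an alkene. N2 carries a benzene ring with a cyano group, C3 carries a methyl group, and C5 carries an aldehyde group. Which bonds have to change? Two bonds form, N2-C3 and N9-C5, and a ring of five atoms closes. C3-C5 drops to a single bond. N2-N6 drops to a single bond as well.

How long are the new bonds at the saddle point? The optimised structure has N2-C3 at 2.09 Å and N9-C5 at 2.18 Å at the transition state. And for bonds and atoms: by bond order is meant the Wiberg bond order in the IAO basis, by charge the IAO charge, at B3LYP-D3(BJ)/def2-SVP. How far has each new bond come? You find N2-C3 with a bond order of 0.36 at the transition state and N9-C5 with a bond order of 0.34. At the transition state, N2-C3 and N9-C5 are about equally far along. On average the two forming bonds stand at 37% of their change in bond order at the transition state. This is an early transition state, and the path has a single stage. Which partner gives electrons? Partner B has given up 0.04 e of charge at the transition state.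

How high is the step, then? The calculation gives a barrier that comes to 25.6 kcal/mol in free energy (harmonic, 1 M) above the complex of the two partners at ωB97M-V/def2-TZVP//B3LYP-D3(BJ)/def2-SVP in the gas phase. What does it cost to bend each partner into shape? The electronic distortion energy of partner A at B3LYP-D3(BJ)/def2-SVP in the gas phase, 21.4 kcal/mol, is larger than that of partner B, 7.6 kcal/mol. And where does the step end? It ends with a -15.6 kcal/mol reaction energy in free energy (harmonic, 1 M) between the minima at the two ends of the path at ωB97M-V/def2-TZVP//B3LYP-D3(BJ)/def2-SVP in the gas phase.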